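The 3-cyanophenyl member: `C[N+:8]([B-:4](F)(F)[CH2:5][C:2](c1cccc(C#N)c1)=[CH2:1])=[CH2:6]>>C[N:8]([B:4](F)F)[CH2:6][CH2:1][C:2](c1cccc(C#N)c1)=[CH2:5]`. The 2-chlorophenyl member: `C[N+:8]([B-:4](F)(F)[CH2:5][C:2](c1ccccc1Cl)=[CH2:1])=[CH2:6]>>C[N:8]([B:4](F)F)[CH2:6][CH2:1][C:2](c1ccccc1Cl)=[CH2:5]`. As drawn, from left to right, either reaction is a transfer of the allyl group from boron to the imine carbon within the adduct of an allylborane with an imine, over a ring of six, giving an aminoborane.

The 3-cyanophenyl member and the 2-chlorophenyl member share one reacting skeleton, the chain C1, C2, C5, B4, N8, C6. C1 is a terminal methylene carbon, double-bonded to C2, and C5 is a methylene carbon joining C2 to B4. B4 carries two fluorine atoms and a formal negative charge. It is bonded to N8, which carries a methyl group and a formal positive charge. N8 is double-bonded to C6, another terminal methylene carbon. In both reactions the C1-C6 bond forms and the C5-B4 bond breaks. In the same step, C2-C5 rises to a double bond, and C1-C2 and N8-C6 each drop to a single bond. The two members differ in one group, the aryl ring on C2. C2 stands directly between C1, which gains a bond, and C5, which loses one. In the 3-cyanophenyl member, a cyano group sits on the ring carbon two bonds away from the ring carbon attached to C2. In the 2-chlorophenyl member, a chlorine atom sits on the ring carbon directly next to that attached carbon. Each product is a neutral molecule in which N8 holds the methyl group, C6 and B4, and B4 keeps its two fluorine atoms. C6 is linked through C1 to C2, and C5 is the terminal methylene carbon of the new double bond.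

The geometries come from the gas phase for both media; no lower barrier is named where the two lie within 1.0 kcal/mol; both members' barriers are counted from the reactant at its lowest located minimum; every barrier below is an electronic energy at B3LYP-D3(BJ)/def2-SVP. In the gas phase one finds a barrier of 4.7 kcal/mol for the 3-cyanophenyl member and of 6.2 kcal/mol for the 2-chlorophenyl member; between the two lies a gap of 1.5 kcal/mol, the 3-cyanophenyl member being the lower. For the 3-cyanophenyl member the barrier in a conductor-like polarizable continuum model of acetonitrile is 6.2 kcal/mol, for the 2-chlorophenyl member it is 8.3 kcal/mol; the gap is 2.1 kcal/mol, and the lower barrier is the 3-cyanophenyl member's. The change from the gas phase to the conductor-like model of acetonitrile moves the 3-cyanophenyl member's barrier by +1.5 kcal/mol and the 2-chlorophenyl member's by +2.1 kcal/mol; with its sign, as the 2-chlorophenyl member's barrier less the 3-cyanophenyl member's, the gap reads +1.5 kcal/mol and then +2.1 kcal/mol: a move of 0.6 kcal/mol. Over 182 counted pairs, made of 134 reactions of this class, 2.0 kcal/mol is the median size of a barrier's move and 0.5 kcal/mol that of a gap's; eight of ten gaps move by 1.0 kcal/mol or less; taken over the 117 pairs whose gap is called in the gas phase: the same order in the conductor-like model of acetonitrile in 102, the other order in none, too close to call in 15; the class's count takes in this pair too. Turning to a further pair of the class, take the gap in the gas phase as the estimate of the gap in the conductor-like model of acetonitrile, usually to within 1.0 kcal/mol; a barrier by itself moves by 2.0 kcal/mol in the median, at least twice as far as a gap (0.5 kcal/mol); these numbers leave aside how near the continuum model comes to the truth. This pair's gap moves by 0.6 kcal/mol, within the allowance of 1.0 kcal/mol; the 3-cyanophenyl member has the lower barrier in the gas phase and in the conductor-like model of acetonitrile alike: the order holds.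

How often such an estimate holds was counted on some computed cases of the class; for further cases it may hold less often.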